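In `C/[CH:3]=[C:9](\N)[CH3:1].[H]/[N:5]=[CH:2]/OC>>CO[CH:2]([NH2:5])[CH:3](C)[C:9](N)=[CH2:1]`, the bonds to be made are C2-C3 and N5-H1, and the bond to be broken is C1-H1. Its class: steps of two public data sets, computed anew, in which bonds between the same elements form, break and change their order in the same pattern. One reactant, `C/[CH:3]=[C:9](/[CH3:1])N`, is an enamine. Its carbon-carbon double bond joins C3 to C9. C3 bears a hydrogen and a methyl group; C9 bears an amino group and the methyl carbon C1, and H1 is one of the three hydrogens on C1. The other reactant, `[H]/[N:5]=[CH:2]/OC`, is an imidate. Its double bond joins C2 to N5; C2 bears a hydrogen and a methoxy group, and N5 bears a single hydrogen. All three drawn molecules are open chains and carry no formal charge. The new carbon-carbon bond C2-C3 links the enamine carbon that bears the methyl group to the imidate carbon that bears the methoxy group. H1 passes from C1 to N5: C1-H1 breaks and N5-H1 forms in the same step. C2-N5 drops to a single bond. C9-C3 drops to a single bond, and C1-C9 rises to a double bond. At the saddle point the reacting atoms form a ring of six atoms, running from C1 through C9, C3, C2, N5 and H1 back to C1. The amino group on C9, the methyl group on C3 and the methoxy group on C2 stay on their carbons as drawn. In the product `[CH2:1]=[C:9](N)[CH:3](C)[CH:2]([NH2:5])OC`, C2 bears the methoxy group, a hydrogen, C3 and an amino group that holds N5 and H1; C3 bears a hydrogen, the methyl group, C2 and C9; C9 bears its amino group and a terminal methylene, C1, with two hydrogens. The geometries come from B3LYP-D3(BJ)/def2-SVP; the barriers, electronic energies in the gas phase, count from the separated molecules. The barrier of this step: 33.4 kcal/mol at M06-2X/def2-TZVP; 34.4 kcal/mol at ωB97M-V/def2-TZVP; the move, +1.0 kcal/mol. Eight of ten of the 52 steps of its class computed alike show a move between +0.3 kcal/mol and +2.1 kcal/mol, with a median of +1.4 kcal/mol: this step lies inside that span. What to allow for on a next step of this class computed alike: 1.1 kcal/mol around the barrier at M06-2X/def2-TZVP with the class's median added, as in eight of ten or more of these steps. For this step the sum is 34.8 kcal/mol and the barrier at ωB97M-V/def2-TZVP 34.4 kcal/mol: 0.4 kcal/mol apart, within the allowance; with nothing added the two barriers lie 1.0 kcal/mol apart; this step is itself among the 52 steps counted.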